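Start with the drawing, `C[N-:4][N+:1]#[C:5]C(F)(F)F.C[C:9](C=O)=[CH2:8]>>C[N:4]1[N:1]=[C:5](C(F)(F)F)[C@@:9](C)(C=O)[CH2:8]1`, and with what sits on the reacting atoms: a trifluoromethyl group on C5, a methyl group on N4, and a methyl group and a formyl group together on C9.

As drawn, from left to right, this step is a 1,3-dipolar cycloaddition of a nitrile imine to an alkene.

The nitrile imine is `C[N-:4][N+:1]#[C:5]C(F)(F)F`. Its chain of three atoms runs N4, N1, C5. N4 carries the methyl group and a formal negative charge. N1, in the middle, carries a formal positive charge and has no substituent. C5 is joined to N1 by a triple bond as drawn, and its other neighbour is the carbon of the trifluoromethyl group.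

The alkene is `C[C:9](C=O)=[CH2:8]`. C8 is a methylene end with two hydrogens. C9, the other alkene carbon, has no hydrogen and bears the methyl group and the formyl group. The aldehyde carbon is bonded straight to C9, so a carbon-oxygen double bond stands next to the alkene, and it is still there in the drawn product.

Two new bonds link the partners: C5-C9 forms at one end of the chain and N4-C8 forms at the other. The carbon with the trifluoromethyl group thus meets the carbon with the methyl and formyl groups, and the nitrogen with the methyl group meets the methylene end. C9-C8 drops to a single bond. C5-N1, triple in the reactant as drawn, is a double bond in the product.

The product, `C[N:4]1[CH2:8][C@:9](C)(C=O)[C:5](C(F)(F)F)=[N:1]1`, holds a new five-membered ring of N4, N1, C5, C9 and C8. C9 now bears four carbon neighbours and is drawn with one configuration, and neither nitrogen carries a formal charge.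

Electronic energies in the gas phase, barriers from the complex of the two partners; both levels on geometries from B3LYP-D3(BJ)/def2-SVP. Counted from the separated molecules this step's barrier at B3LYP-D3(BJ)/def2-SVP is 1.4 kcal/mol: the two first bind to a complex 5.6 kcal/mol below them, and it is from that complex that the climb to the saddle point starts; so the barriers here count from it. One caution: in a basis of this size each partner borrows the other's basis functions once the two are close, which lowers the complex and the transition state by a few kcal/mol against the separated molecules (basis-set superposition). +3.3 kcal/mol: by so much this step's barrier moves from B3LYP-D3(BJ)/def2-SVP, 7.0 kcal/mol, to ωB97M-V/def2-TZVP, 10.3 kcal/mol. Over 285 steps of the class, computed alike, that change has a median of +1.8 kcal/mol; its middle eight tenths run from +0.5 kcal/mol to +3.1 kcal/mol: this step lies over the upper end of that span. What to allow for on a next step of this class computed alike: 1.3 kcal/mol around the barrier at B3LYP-D3(BJ)/def2-SVP with the class's median added, as in eight of ten or more of these steps. On this step itself 7.0 kcal/mol with the median added gives 8.8 kcal/mol, 1.5 kcal/mol from the 10.3 kcal/mol at ωB97M-V/def2-TZVP: outside that allowance; with nothing added the two barriers lie 3.3 kcal/mol apart; this step is one of the 285 steps counted.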